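`Br[C:3]#[N+:7][O-:4].CN(C)C(=O)[CH:2]=[C:9](C)C`

Five atoms make up the ring in which the bonds change: C3, N7 and O4 from one molecule, C2 and C9 from the other. Before trusting anything said about them, look at what is actually drawn: `Br[C:3]#[N+:7][O-:4].CN(C)C(=O)[CH:2]=[C:9](C)C>>CN(C)C(=O)[C@H:2]1[C:3](Br)=[N:7][O:4][C:9]1(C)C`. As drawn, from left to right, this step is a 1,3-dipolar cycloaddition of a nitrile oxide to an alkene.

In `[O-:4][N+:7]#[C:3]Br` the carbon C3 carries the bromine and is triply bonded to N7, which carries the formal positive charge; O4, bonded to N7, carries the formal negative charge. In `C[C:9](C)=[CH:2]C(=O)N(C)C` a double bond joins C2 to C9. C2 bears the dimethylamide group and one hydrogen, and C9 bears two methyl groups. In `CN(C)C(=O)[C@H:2]1[C:3](Br)=[N:7][O:4][C:9]1(C)C` the five atoms stand in one ring, in the order C2, C3, N7, O4, C9, closed by the bond from C9 to C2. The bromine stays on C3, and both methyl groups stay on C9. Two bonds form, C3-C2 and O4-C9. C2-C9 drops to a single bond, and C3-N7 is drawn triple on one side and double on the other.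

So much can be read from the connections. Distances and energies have to come from the calculation. Here the level is B3LYP-D3(BJ)/def2-SVP in the gas phase, energies are told in electronic energy and a barrier is measured from the complex of the two partners, save where something else is named. The charges are IAO charges and the bond orders are of Wiberg's kind, in the IAO basis.

How far apart do C3 and C2 stand, and O4 and C9, and at what energy? 1% into the stretch of the path in which the bonds change, the electronic energy at B3LYP-D3(BJ)/def2-SVP in the gas phase stands at 8.3 kcal/mol above the complex of the two partners; C3-C2 is 2.61 Å long (bond order 0.05), O4-C9 is 2.59 Å long (0.05).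

How high is the barrier that has to be crossed to join C3 to C2 and O4 to C9? The calculation gives a 12.6 kcal/mol barrier above the complex of the two partners, in electronic energy at B3LYP-D3(BJ)/def2-SVP in the gas phase. Beside it stands a 16.1 kcal/mol barrier above the complex of the two partners, in electronic energy at ωB97M-V/def2-TZVP//B3LYP-D3(BJ)/def2-SVP in the gas phase.

Where, then, does the transition state lie along the path? 28% of the stretch of the path in which the bonds change lies before the transition state. And how far have the bond changes come there? Judged by how far the bond changes have come at the transition state, 23% on average (under 40% early, over 60% late), the transition state is early; the per cent of the stretch says where it lies on the way, which is another measure. The optimised transition state is s-cis: the oxygen of the non-reacting carbonyl group on C2 stands on the same side of its bond to C2 as the double bond C2-C9. The path runs in one stage.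

What has become of C3-C2 and O4-C9 on the far side of the transition state? 74% into the stretch of the path in which the bonds change, the electronic energy at B3LYP-D3(BJ)/def2-SVP in the gas phase stands at 12.5 kcal/mol below the complex of the two partners; C3-C2 is 1.72 Å long (bond order 0.84), O4-C9 is 1.92 Å long (0.62). From the point at 74% of that stretch the energy has 28.7 kcal/mol yet to fall to the minimum at the product end of the path. The step as a whole comes to a reaction energy of -41.2 kcal/mol between the minima at the two ends of the path, in electronic energy at B3LYP-D3(BJ)/def2-SVP in the gas phase. On the same geometries the more reliable ωB97M-V/def2-TZVP gives this step a reaction energy of -51.3 kcal/mol.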